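The reactant `C[C:7](=O)[CH2:4][C:1](=O)[O:2]O` has a methylene, C4, with a carbonyl carbon on each side. The step as drawn is `C[C:7](=O)[CH2:4][C:1](=O)[O:2]O>>O=[C:1]=[CH2:4].C[C:7](=O)[O:2]O`. A class here gathers steps in which the same bonds change; in this step a carbon-oxygen bond forms, a carbon-carbon bond breaks, a carbon-oxygen bond breaks and a carbon-carbon single bond becomes a double bond; its fellow members are steps that start from one molecule, from two public data sets, recomputed here. Membership goes by the changing bonds and by which of them share an atom, not by what else the molecule bears; the largest member has 10 non-hydrogen atoms. C7 is the ketone carbon: beyond C4 it bears a methyl group and its carbonyl oxygen. C1 is the carbonyl carbon of a peroxy acid group: beyond C4 it bears its own carbonyl oxygen and O2, and O2 in turn bears the hydroxyl oxygen. At O2, C1-O2 breaks and C7-O2 forms. C4-C7 breaks as well, and C4-C1 rises to a double bond. At the saddle point C7, C4, C1 and O2 make up a ring of four atoms. The products are the ketene `[CH2:4]=[C:1]=O` and the peroxy acid `C[C:7](=O)[O:2]O`. In the ketene, C4 bears two hydrogens and C1 bears the carbonyl oxygen, with the new double bond between them. In the peroxy acid, C7 now bears O2 in place of C4, beside its methyl group and carbonyl oxygen. B3LYP-D3(BJ)/def2-SVP, gas phase, for energies, geometries and harmonic frequencies alike; in this class one molecule passes through the saddle point, and both barriers count from the minimum at the reactant end of the path. To the electronic barrier is added the change in zero-point energy, the energy that a molecule's vibrations keep even at absolute zero. This step's barrier goes from 59.9 kcal/mol in electronic energy to 56.8 kcal/mol with zero-point energy: by -3.1 kcal/mol. In the 325 steps counted for this class the median correction is -3.1 kcal/mol, four in five from -4.3 kcal/mol to -2.0 kcal/mol; this step's correction lies inside that range. A margin of 1.2 kcal/mol around the electronic barrier less 3.1 kcal/mol took in at least four in five of these steps: keep it for a further step. Checked on this step itself: 56.8 kcal/mol from the rule, 56.8 kcal/mol from the calculation, a distance of 0.0 kcal/mol, inside the margin.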